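Given `COC(=O)[C:10]1=[C:5](Oc2ccccc2)[N:4](C)[C:7](=[O:6])[C:8]1=[O:9]>>COC(=O)[C:10](/[C:5](Oc1ccccc1)=[N:4]/C)=[C:8]=[O:9].[C-:7]#[O+:6]`, what does the breaking of N4-C7 and C7-C8 leave at each reacting atom, and where does the barrier of this step stand among steps of its class? As drawn, from left to right, this step is a loss of carbon monoxide from a pyrrole-2,3-dione to an imidoylketene.

Two bonds have to break, N4-C7 and C7-C8, and they are the two ring bonds at C7. Every other change among the reacting atoms is a change of bond order between atoms already joined. The reactant `COC(=O)[C:10]1=[C:5](Oc2ccccc2)[N:4](C)[C:7](=[O:6])[C:8]1=[O:9]` holds a five-membered ring made of N4, C5, C10, C8 and C7, with C10-C5 drawn as a double bond. C7 carries O6 and C8 carries O9, each as a carbonyl oxygen, and the two carbonyl carbons are neighbours in the ring. N4 bears a methyl group and stands between C7 and C5. C5 bears a phenoxy group through its oxygen, and C10 bears the methyl ester group. Neither of these two groups holds a bond that changes.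

With both bonds at C7 broken, the five-membered ring is gone and C7 departs with O6 as its one partner, in `[C-:7]#[O+:6]`, carbon monoxide. There C7-O6 rises to a triple bond, with a formal negative charge on C7 and a formal positive charge on O6. The open-chain product `C/[N:4]=[C:5](\Oc1ccccc1)[C:10](=[C:8]=[O:9])C(=O)OC` has two new features. N4-C5 rises to a double bond, which makes an imine carbon of C5, still bearing the phenoxy group, with the methyl group on N4. C8-C10 rises to a double bond and C10-C5 drops to a single bond, which leaves C8 with two neighbours, C10 and O9, as the central carbon of a ketene. C8-O9 is drawn as a double bond on both sides of the arrow.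

Both barriers are electronic energies in the gas phase, counted from the reactant at its lowest located minimum, on geometries from B3LYP-D3(BJ)/def2-SVP. From M06-2X/def2-TZVP to ωB97M-V/def2-TZVP this step's barrier goes from 40.2 kcal/mol to 40.4 kcal/mol: by +0.2 kcal/mol. For that change the class's median is +0.1 kcal/mol over 176 steps computed alike; eight of ten lie between -0.3 kcal/mol and +0.5 kcal/mol; this step lies inside that span. The class's median move, +0.1 kcal/mol, is small: what counts on a next step of this class computed alike is the allowance: the barrier at M06-2X/def2-TZVP with the median added came within 0.4 kcal/mol of the barrier at ωB97M-V/def2-TZVP in eight of ten or more of these steps. This step's own sum, 40.3 kcal/mol, misses its barrier at ωB97M-V/def2-TZVP by 0.1 kcal/mol: within the allowance; with nothing added the two barriers lie 0.2 kcal/mol apart; this step is one of the 176 steps counted.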